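`O=[C:4]1[CH:1]=[C:3](c2ccncc2)[C@@H:9]1F>>O=[C:4]=[CH:1]/[C:3](c1ccncc1)=[CH:9]\F`

`CCO[C:3]1=[CH:1][C:4](=O)[C@@H:9]1F>>CCO/[C:3]([CH:1]=[C:4]=O)=[CH:9]/F`

The pair shown is made of two reactions of a single class: from left to right as drawn, an electrocyclic ring opening of a cyclobutenone to a vinylketene each time.

Both reactions share one frame. Each left-hand side is a four-membered ring of the atoms C4, C1, C3 and C9, in which C4 carries the carbonyl oxygen, C1 carries a hydrogen, and C9 carries a hydrogen and the fluorine. Each right-hand side is an open chain of those same four carbons, running from C4 through C1 and C3 to C9, with the oxygen at one end and the fluorine at the other. In the 4-pyridyl member and the ethoxy member alike, C4-C9 breaks, so the ring is gone. C4-C1 rises to a double bond, which gives C4 two double bonds on the right-hand side, one to the oxygen and one to C1. C3-C9 also rises to a double bond, and C1-C3 drops to a single bond. The one group that differs stands on C3: the 4-pyridyl group in the 4-pyridyl member, and the ethoxy group, joined through its oxygen, in the ethoxy member. On both sides of each reaction this group sits directly on C3, an atom whose bonds change and which lies between C1 and C9.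

The same structures, optimised at B3LYP-D3(BJ)/def2-SVP, are used for both kinds of energy, and the harmonic frequencies come from that level; right-hand side less left-hand side, taken between the reactant and the product, each at its lowest located minimum: that is either member's reaction energy; which member has the lower, that is the more negative, reaction energy is said only for differences above 1.0 kcal/mol; neither the level nor the medium changes: each number is a reaction energy at B3LYP-D3(BJ)/def2-SVP in the gas phase; the conditions behind a free energy are an ideal gas at 1 atm for each molecule, and 298.15 K.

The reaction energies in electronic energy are -3.7 kcal/mol (the 4-pyridyl member) and 1.8 kcal/mol (the ethoxy member): a difference of 5.5 kcal/mol, and the 4-pyridyl member lies lower.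

For the reaction energy in free energy the calculation returns -5.2 kcal/mol for the 4-pyridyl member and 0.0 kcal/mol for the ethoxy member: the 4-pyridyl member is lower in reaction energy by 5.2 kcal/mol.

Run the ethoxy member's reaction forwards and the 4-pyridyl member's backwards, on paper: the energy of that exchange is the ethoxy member's reaction energy less the 4-pyridyl member's.

The shifts from electronic energy to free energy are -1.5 kcal/mol (the 4-pyridyl member) and -1.8 kcal/mol (the ethoxy member): the difference goes from +5.5 kcal/mol to +5.2 kcal/mol, a change of 0.3 kcal/mol.

In this class, where 275 pairs of 256 reactions are counted, a reaction energy shifts by 2.0 kcal/mol in the median, a difference by 0.5 kcal/mol (sizes only); eight in ten differences change by 1.0 kcal/mol at most; for the 198 pairs that can be ranked in electronic energy, the ranking in free energy is the same in 188, reversed in none and too close to call in 10; this pair is part of that count.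

For one more pair from the class, take the difference as it stands in electronic energy and use that value in free energy: eight pairs out of ten stay within 1.0 kcal/mol; of the 198 ranked pairs the ranking survives in 188; for a single reaction energy the median shift is 2.0 kcal/mol, two times the difference's 0.5 kcal/mol or more; agreement between the two settings is counted; the accuracy of the harmonic treatment is a separate matter.

For this pair the rule is off by 0.3 kcal/mol, a miss within the 1.0 kcal/mol that covers eight pairs in ten; in electronic energy as in free energy, the lower reaction energy belongs to the 4-pyridyl member.

How often such an estimate holds was counted on some computed cases of the class; for further cases it may hold less often.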